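Two bonds have to be made in `CN(C)C(=O)[CH:7]=[N+:6]=[N-:5].C1CC1[C:4]#[CH:9]>>CN(C)C(=O)[C@H:7]1[N:6]=[N:5][CH:9]=[C:4]1C1CC1`: C7-C4 and N5-C9. Of the bonds already there, C7-N6 drops to a single bond, and C4-C9 is drawn triple on the left and double on the right. C7 carries the dimethylamide group, C4 carries the cyclopropyl ring, and C9 carries a hydrogen. Closing C7-C4 and N5-C9 gives a drawn ring of five atoms: C7, N6, N5, C9 and C4. As drawn, from left to right, this step is a 1,3-dipolar cycloaddition of a diazo compound to an alkyne.

We have a saddle point for this step, optimised at B3LYP-D3(BJ)/def2-SVP, along with the minima on both sides. At the saddle point the reacting atoms form a ring of five atoms. Every other level we bring to the board is a single point on those geometries. How high is the barrier at the geometry's own level? What does each of the other levels do to that number? Before we write any energy, we fix how we count. Unless something else is named, barriers are counted from the separated molecules and given in electronic energy, in the gas phase, at B3LYP-D3(BJ)/def2-SVP.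

We take the other levels as a column, from the top. With B3LYP-D3(BJ)/def2-SVP as the reference, B3LYP/6-31G(d)//B3LYP-D3(BJ)/def2-SVP gives a barrier, counted from the separated molecules, that is 7.6 kcal/mol higher, in electronic energy in the gas phase. On the second line of our column, with B3LYP-D3(BJ)/def2-SVP as the reference, B3LYP-D3(BJ)/def2-TZVP//B3LYP-D3(BJ)/def2-SVP gives a barrier, counted from the separated molecules, that is 3.6 kcal/mol higher, in electronic energy in the gas phase. The third line brings in another functional name, and with B3LYP-D3(BJ)/def2-SVP as the reference, M06-2X/6-311+G(d,p)//B3LYP-D3(BJ)/def2-SVP gives a barrier, counted from the separated molecules, that is 4.7 kcal/mol higher, in electronic energy in the gas phase. On the fourth line, with B3LYP-D3(BJ)/def2-SVP as the reference, ωB97M-V/def2-TZVP//B3LYP-D3(BJ)/def2-SVP gives a barrier, counted from the separated molecules, that is 5.0 kcal/mol higher, in electronic energy in the gas phase. We close the column with its fifth line: with B3LYP-D3(BJ)/def2-SVP as the reference, ωB97X-D/6-311+G(d,p)//B3LYP-D3(BJ)/def2-SVP gives a barrier, counted from the separated molecules, that is 5.1 kcal/mol higher, in electronic energy in the gas phase.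

Now we write the barriers themselves beside those shifts, keeping the order of the column. Keeping the structures of the saddle point and of the minima on both sides as B3LYP-D3(BJ)/def2-SVP gave them, the barrier in electronic energy above the separated molecules in the gas phase is 15.5 kcal/mol at B3LYP-D3(BJ)/def2-SVP, 23.1 kcal/mol at B3LYP/6-31G(d), 19.1 kcal/mol at B3LYP-D3(BJ)/def2-TZVP, 20.2 kcal/mol at M06-2X/6-311+G(d,p), 20.5 kcal/mol at ωB97M-V/def2-TZVP and 20.6 kcal/mol at ωB97X-D/6-311+G(d,p).

Now the reaction energies, in the same order. We begin with the geometry's own level, where the step has a -50.3 kcal/mol reaction energy between the separate, relaxed molecules of the two sides, in electronic energy at B3LYP-D3(BJ)/def2-SVP in the gas phase. The top of the column carries a -46.7 kcal/mol reaction energy between the separate, relaxed molecules of the two sides, in electronic energy at B3LYP/6-31G(d)//B3LYP-D3(BJ)/def2-SVP in the gas phase. Its second line carries a -43.4 kcal/mol reaction energy between the separate, relaxed molecules of the two sides, in electronic energy at B3LYP-D3(BJ)/def2-TZVP//B3LYP-D3(BJ)/def2-SVP in the gas phase. On the third line we write a -47.9 kcal/mol reaction energy between the separate, relaxed molecules of the two sides, in electronic energy at M06-2X/6-311+G(d,p)//B3LYP-D3(BJ)/def2-SVP in the gas phase. The fourth line has a -50.5 kcal/mol reaction energy between the separate, relaxed molecules of the two sides, in electronic energy at ωB97M-V/def2-TZVP//B3LYP-D3(BJ)/def2-SVP in the gas phase. The fifth line has a -51.3 kcal/mol reaction energy between the separate, relaxed molecules of the two sides, in electronic energy at ωB97X-D/6-311+G(d,p)//B3LYP-D3(BJ)/def2-SVP in the gas phase.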